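`[BH3-:7][NH3+:5].FC(F)(F)c1cccc(C[CH:3]=[O:6])c1`

How high is the barrier for passing H7 from B7 to C3 and H5 from N5 to O6, how long are the B7-H7 and H7-C3 bonds at the transition state, and where does that transition state stand between reactants and products?

The forecaster reasoned that the two molecules would match in polarity, with hydridic hydrogens on boron and protic ones on nitrogen facing an electrophilic carbon and a basic oxygen. It reasoned that the two transfers would therefore reinforce each other. The forecaster thought the carbonyl carbon would be a good hydride acceptor. The forecaster assumed that the trifluoromethyl group would sharpen that carbon only slightly, since a methylene group would keep it from conjugating with the carbonyl. It reasoned that the boron-hydrogen bond would have to stretch considerably before the carbon could accept the hydride, and that the barrier would owe its height to this stretching. The forecaster expected the proton transfer to oxygen to trail the hydride transfer. The forecaster pictured the boron-hydrogen bond stretched past its normal length and the new carbon-hydrogen bond partly formed at the transition state. The forecaster concluded that this transition state would be central.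

The step drawn here, read from left to right, is a transfer of two hydrogens from an amine borane to a carbonyl group.

Partner A is `[BH3-:7][NH3+:5]`, which bears H5, N5, B7 and H7, and partner B is `[O:6]=[CH:3]Cc1cccc(C(F)(F)F)c1`, which bears C3 and O6. In partner A, B7 is bonded to N5, H7 is bonded to B7 and H5 is bonded to N5. In partner B, C3 is double-bonded to O6, and a methylene group links C3 to a benzene ring that bears the trifluoromethyl group. Two bonds form, H5-O6 and H7-C3, and two break, H5-N5 and B7-H7. The C3-O6 bond drops to a single bond.

The first quantity asked for is the height of the step. For this answer, unless something else is named, an energy here is a free energy (low modes after Grimme, 1 M) at ωB97M-V/def2-TZVP on geometries from B3LYP-D3(BJ)/def2-SVP in the gas phase, and a barrier is counted from the complex of the two partners. The barrier in free energy (low modes after Grimme, 1 M) above the complex of the two partners in the gas phase, always with the saddle point and the minima on both sides as optimised at B3LYP-D3(BJ)/def2-SVP, comes to 8.7 kcal/mol at B3LYP-D3(BJ)/def2-SVP, 11.4 kcal/mol at B3LYP-D3(BJ)/def2-TZVP, 8.3 kcal/mol at PBE0-D3(BJ)/def2-TZVP, 13.7 kcal/mol at ωB97X-D/def2-TZVP and 14.3 kcal/mol at ωB97M-V/def2-TZVP. The blind forecast of 25.0 kcal/mol for the barrier in free energy (low modes after Grimme, 1 M) above the complex of the two partners at ωB97M-V/def2-TZVP//B3LYP-D3(BJ)/def2-SVP in the gas phase came out 10.7 kcal/mol too high. The step as drawn carries a reaction energy of -17.8 kcal/mol in free energy (low modes after Grimme, 1 M) between the minima at the two ends of the path at ωB97M-V/def2-TZVP//B3LYP-D3(BJ)/def2-SVP in the gas phase.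

The saddle point itself carries a single imaginary frequency of 683i cm-1. For the new carbon-hydrogen bond, the calculated path includes H7-C3 measuring 1.11 Å at the product end of the path. Against that stands H7-C3 measuring 1.39 Å at the transition state. The forecast of 1.45 Å for H7-C3 came out 0.06 Å too long, which counts as a hit. On the boron side, the path includes B7-H7 measuring 1.23 Å at the reactant end of the path. Beside it stands B7-H7 measuring 1.38 Å at the transition state. The forecast of 1.36 Å for B7-H7 came out 0.02 Å too short, which counts as a hit. For H5, the path includes H5-N5 measuring 1.03 Å at the reactant end of the path, and then H5-N5 measuring 1.13 Å at the transition state. The oxygen side of this transfer has H5-O6 measuring 1.40 Å and H5-O6 measuring 0.97 Å at the product end of the path.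

The frontier orbitals of the two partners come next. The gap from the HOMO of partner B to the LUMO of partner A at B3LYP-D3(BJ)/def2-SVP, 7.3 eV, is larger than the gap from the HOMO of partner A to the LUMO of partner B at B3LYP-D3(BJ)/def2-SVP, 6.3 eV. The charges are IAO charges and the bond orders are of Wiberg's kind, in the IAO basis, at B3LYP-D3(BJ)/def2-SVP. Partner A has given up 0.28 e of charge at the transition state. The reacting oxygen carries -0.39 e on O6 at the reactant end of the path and -0.55 e on O6 at the transition state. The boron atom carries -0.34 e on B7 at the reactant end of the path and -0.16 e on B7 at the transition state. Two further bonds complete the set, C3-O6 with a bond order of 1.39 and B7-N5 with a bond order of 0.91.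

How far have the four bonds come? H7-C3 has covered 45% of the way to its product bond order, and B7-H7 has covered 47% of the way to its product bond order. On the other transfer, H5-O6 has covered 28% of the way to its product bond order, and H5-N5 has covered 27% of the way to its product bond order. The four forming and breaking bonds have made 37% of their change in bond order on average. The blind forecast that the transition state would be central does not hold: the saddle point is early.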